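I start with the drawing. `CC(C)([N+](=O)[O-])[C:3]#[CH:7].C[B:2](Cl)[Cl:4]>>CC(C)([N+](=O)[O-])/[C:3](=[CH:7]/[B:2](C)Cl)[Cl:4]` On the alkyne, C3 is bonded to a carbon bearing two methyl groups and a nitro group, and C7 bears one hydrogen. In the other molecule, B2 is bonded to a methyl group and two chlorines, and Cl4 is one of those chlorines. Partner A is `[CH:7]#[C:3]C(C)(C)[N+](=O)[O-]`, which bears C3 and C7, and partner B is `C[B:2](Cl)[Cl:4]`, which bears B2 and Cl4. The step drawn here, read from left to right, is a haloboration of an alkyne, boron and the halogen adding to one side over four centres.

Now the bonds. C7-B2 forms. C3-Cl4 forms. B2-Cl4 breaks. C7-C3 is drawn triple on the left and double on the right. So Cl4 leaves boron and ends up on C3, while boron ends up on C7. C7 keeps its hydrogen. B2 keeps its methyl group and its other chlorine. The nitro group stays on its carbon, and I see no change there. That gives me my questions. Which of the two new bonds moves ahead? Which partner gives up charge? Where does the saddle point lie between the two ends?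

I go to the saddle point. The calculation finds a single imaginary frequency of 252i cm-1 there, and the optimised structure has 1.70 Å for C7-B2 and 2.51 Å for C3-Cl4 and 1.97 Å for B2-Cl4 at the transition state. For scale, I note B2-Cl4 at 1.77 Å at the reactant end of the path, C7-B2 at 1.56 Å at the product end of the path and C3-Cl4 at 1.75 Å.

How far has each bond come? The charges are IAO charges and the bond orders are of Wiberg's kind, in the IAO basis, at B3LYP-D3(BJ)/def2-SVP. C7-B2 stands at 63% of its change in bond order at the transition state. C3-Cl4 stands at 19% of its change in bond order. B2-Cl4 stands at 36% of its change in bond order. I check the carbon-carbon bond next, and the saddle point has a bond order of 2.17 for C7-C3.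

Now the sequence of the new bonds. Along the path C7-B2 changes before C3-Cl4. I turn to the bond that breaks. Along the path B2-Cl4 and C3-Cl4 change together.

Where does that place the saddle point? On average the three forming and breaking bonds stand at 39% of their change in bond order at the transition state, and the saddle point is early. The path has a single stage.

Which way has charge gone by this point? Partner A has given up 0.32 e of charge at the transition state.

Now the height of the climb. I fix the convention: unless the sentence names something else, read every energy as electronic energy at M06-2X/def2-TZVP on geometries from B3LYP-D3(BJ)/def2-SVP in the gas phase and every barrier as measured from the separated molecules. The climb comes out as a barrier of 19.0 kcal/mol in electronic energy above the separated molecules at M06-2X/def2-TZVP//B3LYP-D3(BJ)/def2-SVP in the gas phase.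

What does it cost to bend each partner into shape? The electronic distortion energy of partner A at B3LYP-D3(BJ)/def2-SVP in the gas phase, 16.6 kcal/mol, is smaller than that of partner B, 27.0 kcal/mol. The 16.6 kcal/mol of electronic energy to distort partner A, the 27.0 kcal/mol of electronic energy to distort partner B and the electronic interaction energy of -31.8 kcal/mol between them add up to the barrier of 11.8 kcal/mol in electronic energy above the separated molecules at B3LYP-D3(BJ)/def2-SVP in the gas phase.

Where does the step end? It ends with a -16.7 kcal/mol reaction energy in electronic energy between the separate, relaxed molecules of the two sides at M06-2X/def2-TZVP//B3LYP-D3(BJ)/def2-SVP in the gas phase.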